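In `CC[C:3](=[O:5])/[CH:1]=[C:4](/C)[O:6][C:2](=O)OC(C)C>>CC/[C:3]([O:5][C:2](=O)OC(C)C)=[CH:1]/[C:4](C)=[O:6]`, an ethyl group sits on C3 and a methyl group on C4, and C1 between them bears a single hydrogen.

The step drawn here, read from left to right, is a 1,5-shift of an acyl group between the two oxygens of an enol ester of a 1,3-dicarbonyl compound.

What is the reactant, then? C3 is a ketone carbon, doubly bonded to O5. C1 and C4 share a carbon-carbon double bond, and O6 is the enol oxygen on C4. As drawn, C3 and O6 stand on the same side of that double bond.

What does O6 carry? It carries C2, a carbonate carbon. Besides O6, C2 bears a doubly bonded oxygen and an isopropoxy group, and neither of these two changes its bonds in this step.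

Which atoms link the two oxygens? O5, C3, C1, C4 and O6 make an open chain of five atoms, with C2 bonded to O6 at one end and free of O5 at the other.

Which bonds change? O5-C2 forms and O6-C2 breaks, so C2 passes from one end of the chain to the other. C3-C1 rises to a double bond, and C1-C4 drops to a single bond. O5-C3 drops to a single bond, and C4-O6 rises to a double bond.

What is new on the right? The ketone carbon is now C4, bearing the methyl group and O6. C3 bears the ethyl group and the carbonate oxygen O5, which stands on the same side of the new double bond as C4. Nothing enters or leaves, so reactant and product are isomers.

Electronic energies in the gas phase, barriers from the reactant at its lowest located minimum; both levels on geometries from B3LYP-D3(BJ)/def2-SVP. This step's barrier is 18.0 kcal/mol at B3LYP-D3(BJ)/def2-SVP and 18.3 kcal/mol at B3LYP-D3(BJ)/def2-TZVP: it moves by +0.3 kcal/mol. Over 160 steps of the class, computed alike, that change has a median of -0.1 kcal/mol; its middle eight tenths run from -0.5 kcal/mol to +0.7 kcal/mol: this step lies inside that span. Between B3LYP-D3(BJ)/def2-SVP and B3LYP-D3(BJ)/def2-TZVP the class's median move is small, -0.1 kcal/mol: on a next step of this class computed alike it is the allowance that counts: 0.8 kcal/mol around the barrier at B3LYP-D3(BJ)/def2-SVP with the median added, as in eight of ten or more of these steps. This step's own sum, 17.9 kcal/mol, misses its barrier at B3LYP-D3(BJ)/def2-TZVP by 0.4 kcal/mol: within the allowance.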